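`C[C:6]1=[CH:8][S:3][C:5](C)(C)[CH:7]=[CH:9]1`

In the ring as drawn, C5 is the saturated carbon: it carries two methyl groups and is bonded to S3 and to C7. On its other side S3 is bonded to C8, which bears one hydrogen and is double-bonded to C6. C6 carries the third methyl group and is bonded to C9, and C9 is double-bonded to C7. The six ring atoms are S3, C8, C6, C9, C7 and C5. The reaction as drawn is `C[C:6]1=[CH:8][S:3][C:5](C)(C)[CH:7]=[CH:9]1>>C/[C:6]([CH:8]=[S:3])=[CH:9]/[CH:7]=[C:5](C)C`. As drawn, from left to right, this step is a six-electron ring opening of a 2H-thiopyran, in which the bond from sulfur to the saturated ring carbon breaks, to an open-chain thiocarbonyl compound with a cis middle double bond. The one bond that breaks is S3-C5. In the drawn open chain, S3-C8, C5-C7 and C9-C6 are double bonds, while C7-C9 and C6-C8 are single bonds.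

From these structures one would expect the two methyl groups on C5 to help the opening, since the double bond developing at that carbon should gain from them. The forecaster reasoned that the sulfur end would be the real obstacle because a thiocarbonyl pi bond should be weak beside the sigma bond it replaces. The forecaster argued that the open form should lie above the ring. The forecaster concluded that the transition state should resemble the open product and should therefore be late. The forecaster assumed one transition state with no intermediate, and it inferred a path in a single stage. The forecaster judged the barrier by weighing a weak carbon-sulfur sigma bond against a poor thiocarbonyl pi bond.

For the energies that come next, unless the sentence names something else, read every energy as electronic energy at B3LYP-D3(BJ)/def2-SVP in the gas phase and every barrier as measured from the minimum at the reactant end of the path. Charges are IAO charges and bond orders are Wiberg bond orders in the IAO basis.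

The bond to watch along the path is S3-C5. Once 4% of the stretch of the path in which the bonds change lies behind, the electronic energy at B3LYP-D3(BJ)/def2-SVP in the gas phase has come to 6.5 kcal/mol above the minimum at the reactant end of the path; S3-C5 measures 2.03 Å (bond order 0.88). Where does the transition state lie? The transition state lies at 70% of the stretch of the path in which the bonds change. The blind forecast that the transition state would be late holds: judged by how far the bond change has come at the transition state, 75% (under 40% early, over 60% late), the transition state is late; the per cent of the stretch says where it lies on the way, which is another measure. The climb to that transition state comes out as a 32.4 kcal/mol barrier above the minimum at the reactant end of the path, in electronic energy at ωB97M-V/def2-TZVP//B3LYP-D3(BJ)/def2-SVP in the gas phase. Beside it the calculation places a 24.2 kcal/mol barrier above the minimum at the reactant end of the path, in electronic energy at B3LYP-D3(BJ)/def2-SVP in the gas phase. The blind forecast of 28.0 kcal/mol for the barrier in electronic energy above the minimum at the reactant end of the path at B3LYP-D3(BJ)/def2-SVP in the gas phase came out 3.8 kcal/mol too high. As for the shape of the profile, the blind forecast that the path would run in one stage holds: the path has a single stage.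

The bond to return to is S3-C5. Once 99% of the stretch of the path in which the bonds change lies behind, the electronic energy at B3LYP-D3(BJ)/def2-SVP in the gas phase has come to 22.6 kcal/mol above the minimum at the reactant end of the path; S3-C5 measures 2.91 Å (bond order 0.09). At 99% of that stretch the path is not yet at its end: the energy there lies 3.3 kcal/mol above the minimum at the product end of the path. The whole path comes to a 19.3 kcal/mol reaction energy between the minima at the two ends of the path, in electronic energy at B3LYP-D3(BJ)/def2-SVP in the gas phase.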